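The bonds that have to be made and broken are read from the labels of `C[C:2](=[O:7])[C:5](C1CCC1)=[C:3]=[O:6].C[CH:8]=[O:9]>>C[C:2]1=[C:5](C2CCC2)[C:3](=[O:6])[O:9][C@H:8](C)[O:7]1`. The step drawn here, read from left to right, is a [4+2] cycloaddition of an alpha-oxoketene with a carbonyl compound to a 1,3-dioxin-4-one. The alpha-oxoketene `C[C:2](=[O:7])[C:5](=[C:3]=[O:6])C1CCC1` is a ketene whose central carbon C3 carries O6 in a double bond and is joined by a second double bond to C5. C5 bears two substituents: a cyclobutyl group, a saturated four-membered carbon ring attached through one of its ring carbons, and an acetyl group, whose carbonyl carbon C2 carries a methyl group and a double bond to O7. The drawing has a single bond between C2 and C5. The atoms O7, C2, C5 and C3 therefore make up a chain of two double bonds linked by that single bond, and this chain is the four-atom component. The second molecule, `C[CH:8]=[O:9]`, is acetaldehyde; its carbonyl unit of C8 and O9 is the two-atom component, and C8 carries a methyl group and a hydrogen. Two bonds form, one at each end of the chain: O7-C8 joins the acetyl oxygen to the aldehyde carbon, and C3-O9 joins the ketene carbon to the aldehyde oxygen. Every other change is one of bond order. Each of O7-C2, C5-C3 and C8-O9 drops to a single bond, and C2-C5 rises to a double bond. C3-O6 is drawn as a double bond on both sides of the arrow. The product `C[C:2]1=[C:5](C2CCC2)[C:3](=[O:6])[O:9][C@H:8](C)[O:7]1` has a new six-membered ring of O7, C2, C5, C3, O9 and C8, in which C8 bears both ring oxygens, its methyl group and its hydrogen, with the configuration as drawn, and C3 bears O6 and O9. Barriers from the separated molecules, in electronic energy, in the gas phase, on geometries optimised at B3LYP-D3(BJ)/def2-SVP. Between B3LYP/def2-SVP and B3LYP-D3(BJ)/def2-SVP this step's barrier moves by -5.2 kcal/mol: from 7.6 kcal/mol to 2.4 kcal/mol. That move has a median of -5.9 kcal/mol in its class (70 steps computed alike) and runs from -7.6 kcal/mol to -4.7 kcal/mol in eight of ten: this step lies inside that span. In eight of ten or more of these steps the class's median, added to the barrier at B3LYP/def2-SVP, gave the barrier at B3LYP-D3(BJ)/def2-SVP to within 1.7 kcal/mol: on a next step of the class computed alike allow for that much. On this step itself 7.6 kcal/mol with the median added gives 1.7 kcal/mol, 0.7 kcal/mol from the 2.4 kcal/mol at B3LYP-D3(BJ)/def2-SVP: within that allowance; taken as it is, the barrier at B3LYP/def2-SVP misses that at B3LYP-D3(BJ)/def2-SVP by 5.2 kcal/mol; this step is one of the 70 steps counted.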